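In the reaction as drawn, `C[Si:5](C)(C)[C:1](c1ccc(C#N)cc1)=[O:9]>>C[Si:5](C)(C)[O:9][C:1]c1ccc(C#N)cc1`, three groups sit on the reacting carbon C1: the doubly bonded oxygen O9, the silicon Si5 with its three methyl groups, and a benzene ring with a cyano group para to C1. The step drawn here, read from left to right, is a 1,2-shift of silicon from carbon to oxygen in an acylsilane. The reactant, `C[Si:5](C)(C)[C:1](=[O:9])c1ccc(C#N)cc1`, carries no formal charge, and neither does the product. Both sides hold the same atoms, with nothing added or lost. In the reactant, C1 has three neighbours and no hydrogen, O9 is bonded to C1 alone, and Si5 has four carbon neighbours: the three methyl carbons and C1. The ring joins C1 through one of its carbons, and the cyano group stands on the ring carbon opposite that one. Three bonds change, all of them among Si5, C1 and O9. The Si5-C1 bond breaks. A new Si5-O9 bond forms. C1-O9 drops to a single bond. The ring, the cyano group and the methyl groups have no bond among these changes. Silicon has four neighbours on both sides, with O9 in the place of C1. In the product, `C[Si:5](C)(C)[O:9][C:1]c1ccc(C#N)cc1`, O9 bears both C1 and Si5, a silyl ether linkage, while C1 bears O9 and the ring, two substituents and no hydrogen: as drawn it is a carbene carbon, and the product is a siloxycarbene. Gas phase, electronic energies, barriers from the reactant at its lowest located minimum; the geometries come from B3LYP-D3(BJ)/def2-SVP. From M06-2X/def2-TZVP to ωB97M-V/def2-TZVP this step's barrier goes from 29.7 kcal/mol to 29.3 kcal/mol: by -0.4 kcal/mol. Among the 43 steps of its class computed alike the median move is -0.2 kcal/mol; between -0.5 kcal/mol and 0.0 kcal/mol lie eight of ten: this step lies inside that span. Between M06-2X/def2-TZVP and ωB97M-V/def2-TZVP the class's median move is small, -0.2 kcal/mol: on a next step of this class computed alike it is the allowance that counts: 0.3 kcal/mol around the barrier at M06-2X/def2-TZVP with the median added, as in eight of ten or more of these steps. For this step too the sum came within the allowance: 29.5 kcal/mol, 0.2 kcal/mol from its barrier at ωB97M-V/def2-TZVP; without the median added the miss is 0.4 kcal/mol; this step is one of the 43 steps counted.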